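What can be read off the drawing before any number is asked for? The reactant `[H]/[N:8]=[C:9](/[C:1](N)=[N:7]/N)[NH2:3]` has two neighbouring carbons, C9 and C1. C9 carries the imine nitrogen N8 and the amino group N3. C1 carries an amino group of its own and is doubly bonded to N7, which in turn bears a further amino group. The product `N[N:7]([C:1](N)=[C:9]=[NH:8])[NH2:3]` keeps all these atoms but moves one group. N3-N7 forms and C9-N3 breaks. In the drawing C1-C9 rises to a double bond and C1-N7 drops to a single bond. The amino group travels from C9 to N7 across C1, and the reacting atoms N3, C9, C1 and N7 make up a ring of four atoms at the transition state.

What would somebody say who had only these drawings? The forecaster reasoned that the product, with three nitrogen-bound substituents around N7, should lie high above the reactant. It reasoned that the barrier would have to cover that climb plus a cost for bridging four atoms with poor overlap. The forecaster thought the amino groups could donate into C9 as N3 leaves, so that breaking would run ahead of forming. The forecaster expected N3 to reach N7 only when all but detached from C9. With so costly a product the transition state should lie late, the forecaster argued. It expected a single passage with no intermediate.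

To test any of this, two conventions have to be known. For the energies, unless something else is named, an energy here is an electronic energy at B3LYP-D3(BJ)/def2-SVP in the gas phase, and a barrier is counted from the minimum at the reactant end of the path. For the bonds, the bond orders are of Wiberg's kind, in the IAO basis and the charges are IAO charges.

Where do the migrating nitrogen and its two partners stand on the way up? According to the calculation, 25% into the stretch of the path in which the bonds change, the electronic energy at B3LYP-D3(BJ)/def2-SVP in the gas phase stands at 85.4 kcal/mol above the minimum at the reactant end of the path; N3-N7 is 2.08 Å long (bond order 0.22), C9-N3 is 1.45 Å long (0.98).

The next thing to know is the height of the summit. The calculation gives a 101.3 kcal/mol barrier in electronic energy above the minimum at the reactant end of the path at B3LYP-D3(BJ)/def2-SVP in the gas phase. A second functional on the same geometry gives a 100.5 kcal/mol barrier in electronic energy above the minimum at the reactant end of the path at ωB97M-V/def2-TZVP//B3LYP-D3(BJ)/def2-SVP in the gas phase. On the height, the blind forecast of 66.0 kcal/mol for the barrier in electronic energy above the minimum at the reactant end of the path at B3LYP-D3(BJ)/def2-SVP in the gas phase was 35.3 kcal/mol too low.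

And where on the path does that summit lie? According to the calculation, the transition state comes at 52% of the stretch of the path in which the bonds change. On its position, the blind forecast that the transition state would be late does not hold: judged by how far the bond changes have come, the transition state is central.

Which of the two bonds has moved further at that place? There, N3-N7 is further along than C9-N3 at the transition state. Along the path, N3-N7 is half changed at 42% of the stretch of the path in which the bonds change, and C9-N3 is half changed at 65% of that stretch. On the sequence, the blind forecast that C9-N3 would change before N3-N7 along the path has the numbers leaning against it: they put N3-N7 ahead, though not by enough on every measure for a firm call.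

Is there a resting place anywhere between the two ends? On the form of the path, the forecast that the path would run in one stage holds: the path has a single stage.

What remains to be looked at is the far side of the summit. Where does the migrating nitrogen stand there against its two partners? According to the calculation, 99% into the stretch of the path in which the bonds change, the electronic energy at B3LYP-D3(BJ)/def2-SVP in the gas phase stands at 78.7 kcal/mol above the minimum at the reactant end of the path; N3-N7 is 1.43 Å long (bond order 0.99), C9-N3 is 2.28 Å long (0.09).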